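Notes to self on the fragmentation `C[C:1](C)([CH:7]=O)[CH:4](O)[CH3:2]>>C[C:1](C)=[CH:4]O.O=[CH:7][CH3:2]`. On first seeing the structures, the forecaster pictured a four-centre exchange of sigma bonds with a methyl group that would have to migrate. It reasoned that the orbital overlap in such an exchange should be poor, and that the migrating methyl carbon would sit in a nearly five-coordinate situation. From this the forecaster expected a very high barrier.

What the drawing itself says, for my own bookkeeping. The reactant is `C[C:1](C)([CH:7]=O)[CH:4](O)[CH3:2]`. C1 is the quaternary carbon and carries two methyl groups, the formyl carbon C7 and the carbinol carbon C4. C4 carries the hydroxyl group and the methyl carbon C2. Between reactant and products C1-C7 breaks, C4-C2 breaks and C2-C7 forms, which gives `O=[CH:7][CH3:2]`. The rest is `C[C:1](C)=[CH:4]O`, where C1-C4 rises to a double bond. At the transition state the reacting atoms make a ring of four atoms.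

Back to the forecaster's reasoning on the geometry. The forecaster thought the formyl group was the better leaving and accepting fragment, and it reasoned that the formyl carbon could receive the methyl group into a low-lying empty orbital. The bond from the quaternary carbon to the formyl carbon was therefore expected to be strongly stretched, with the formyl group swung toward the methyl group. The forecaster argued that the hydroxyl group would stabilise cationic or radical character on the carbinol carbon, and that this should ease the loss of the methyl group. The bond to the methyl carbon was expected to be only partly broken, with that carbon sitting between its old and its new partner. With both breaking bonds expected to be stretched well beyond normal single bonds, and the step expected to cost energy, the forecaster concluded that the transition state would look like the products and would be late.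

The energies are electronic energies at B3LYP-D3/TZVP in the gas phase, each side as the set optimised it, each molecule on its own: the energies and the saddle point come from the RGD1 data set, which assigned the saddle point to this reaction with a trained classifier and reports no path followed from it at a DFT level. Ours are the bond orders (Wiberg, IAO basis) and the IAO charges, at B3LYP-D3(BJ)/def2-SVP on the set's geometries.

Geometry comes before energies. The bond to the formyl carbon is the one to check at the top of my list, and the optimised saddle point has C1-C7 measuring 1.63 Å at the transition state. The forecast of 2.50 Å for C1-C7 was 0.87 Å too long. Its partner among the breaking bonds appears with C4-C2 measuring 2.32 Å. On this methyl bond: the forecast of 2.15 Å for C4-C2 was 0.17 Å too short. The new bond shows up as C2-C7 measuring 1.91 Å.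

The bond orders describe the same picture in another unit. The calculation finds a bond order of 0.76 for C1-C7 and a bond order of 0.25 for C4-C2. For the forming bond there is a bond order of 0.57 for C2-C7, and the bond that becomes the enol double bond has a bond order of 1.08 for C1-C4. Expressed as shares of each bond's change: C1-C7 has made 21% of its change in bond order, and C4-C2 has made 75% of its change in bond order. C2-C7 has made 56% of its change in bond order. Two facts worth keeping: at the transition state, C1-C7 is less advanced than C4-C2, and at the transition state, C2-C7 is further along than C1-C7. The spread among the bonds is summarised by a synchronicity of 0.70 at the transition state. On average the three forming and breaking bonds stand at 50% of their change in bond order at the transition state. As for where the saddle point sits between the two sides, the blind forecast that the transition state would be late does not hold: the saddle point is central.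

Now the energies. The balance between the two sides comes out as a reaction energy of 17.9 kcal/mol. For the back reaction there is a 59.6 kcal/mol reverse barrier above the separate products. In the forward direction the computed result is a barrier of 77.5 kcal/mol above the reactant. Set against that number, the blind forecast of 98.0 kcal/mol for the barrier was 20.5 kcal/mol too high.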